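On seeing `C#[C:7][CH2:4][C@H:8](N)[C:9](C)=O` and its two fragments `[CH2:4]=[CH:8]N` and `C#[C:7][C:9](C)=O`, the forecaster thought of an acyl group sliding from one carbon to another. The drawn structures say which bonds are involved. C8-C9 breaks, C4-C7 breaks, and C9-C7 forms. The reacting atoms C4, C7, C8 and C9 make up a ring of four atoms at the transition state.

How high would the barrier be? The forecaster reasoned that a cyclic array this small would be an awkward place for two sigma bonds to break while one forms. It expected the cost to exceed that of a pericyclic step through a roomier cyclic array. The forecaster argued that the amino group on C8 would soften this by pushing its lone pair toward the carbon that gives up the acyl group. It also expected the carbonyl carbon to accept the alkyne carbon readily, and it expected the conjugation of the triple bond with the carbonyl group to help.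

Where on the path would the saddle point lie? The forecaster judged that the products should be about as stable as the reactant. It reasoned that two bonds break while one forms, so the transition state should sit in the middle of the path.

How far would the breaking bonds be stretched? The forecaster expected both to be drawn out by a like amount. It guessed that the bond from C8 to the carbonyl carbon would be the more stretched of the two, because the amino group should assist it.

The geometry comes before the energy. In the reactant the optimised structure has a C8-C9 distance of 1.54 Å at the reactant end of the path, and the saddle point shows a C8-C9 distance of 1.82 Å at the transition state. On this bond, the forecast of 2.20 Å for C8-C9 was 0.38 Å too long.

The second breaking bond is the one that ties the alkyne to the chain. It starts from a C4-C7 distance of 1.46 Å at the reactant end of the path and reaches a C4-C7 distance of 1.86 Å at the transition state. The forecast of 2.10 Å for C4-C7 was 0.24 Å too long. The guess that C8-C9 would be the more stretched of the two did not hold, as C4-C7 has lengthened more.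

The new bond closes the four-atom ring. Computed for it are a C9-C7 distance of 1.64 Å and a C9-C7 distance of 1.46 Å at the product end of the path.

Next, how far has each bond come in terms of bond order? A word on definitions: bond orders are Wiberg bond orders in the IAO basis and charges are IAO charges, at B3LYP-D3(BJ)/def2-SVP. For the new bond, C9-C7 stands at 69% of its change in bond order at the transition state, and for the acyl bond to the chain, C8-C9 stands at 39% of its change in bond order. For the alkyne's link, C4-C7 stands at 53% of its change in bond order. Over the set, the three forming and breaking bonds have made 54% of their change in bond order on average. As to the place of the saddle point, the blind forecast that the transition state would be central holds: the saddle point is central.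

What remains is the height of the climb. The convention is this: unless something else is named, an energy here is an electronic energy at ωB97M-V/def2-TZVP on geometries from B3LYP-D3(BJ)/def2-SVP in the gas phase, and a barrier is counted from the minimum at the reactant end of the path. The reaction as a whole has a 21.9 kcal/mol reaction energy in electronic energy between the minima at the two ends of the path at ωB97M-V/def2-TZVP//B3LYP-D3(BJ)/def2-SVP in the gas phase. At this level the products are less stable, relative to the reactant, than the forecaster had guessed. The calculation finds a barrier in electronic energy above the minimum at the reactant end of the path at ωB97M-V/def2-TZVP//B3LYP-D3(BJ)/def2-SVP in the gas phase that comes to 92.0 kcal/mol. Set against that figure, the blind forecast of 55.0 kcal/mol for the barrier in electronic energy above the minimum at the reactant end of the path at ωB97M-V/def2-TZVP//B3LYP-D3(BJ)/def2-SVP in the gas phase was 37.0 kcal/mol too low.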